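`[CH:6]#[N+:3][CH2-:4].C/[CH:7]=[N:1]/c1ccc(OC(F)(F)F)cc1`

You have two bonds to look for, C6-C7 and C4-N1, in the reaction as drawn: `[CH:6]#[N+:3][CH2-:4].C/[CH:7]=[N:1]/c1ccc(OC(F)(F)F)cc1>>C[C@H:7]1[CH:6]=[N:3][CH2:4][N:1]1c1ccc(OC(F)(F)F)cc1`. The step drawn here, read from left to right, is a 1,3-dipolar cycloaddition of a nitrile ylide to an imine.

What is the left-hand molecule? It is the nitrile ylide, a chain of three heavy atoms: C6, N3 and C4. C6 carries one hydrogen and a triple bond to N3. N3 bears the formal positive charge, and C4, a methylene end, bears the formal negative charge. And its partner? That is the imine, with its double bond C7-N1. C7 carries a methyl group and one hydrogen. N1 carries a phenyl ring with a trifluoromethoxy group para to the nitrogen, and the methyl and aryl groups are drawn trans across the double bond.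

What stands on the right? One neutral molecule, a ring of five atoms with two nitrogens in it. Which bonds are new? C6-C7 forms, joining the hydrogen-bearing carbon of the ylide to the imine carbon. C4-N1 forms, joining the methylene end to the imine nitrogen. Which bonds are gone? No bond is drawn as lost outright, but C7-N1 drops to a single bond, and the triple bond at C6 appears as a double bond to N3. What becomes of the drawn charges? The formal charges on N3 and C4 are absent from the product. And the methyl-bearing carbon? C7 is a stereocentre in the product, drawn with one defined configuration.

Throughout this class two molecules become one; everything here is at B3LYP-D3(BJ)/def2-SVP in the gas phase, the geometries and harmonic frequencies too; the two reaction energies told here are taken between the separate, relaxed molecules of the two sides, as the product side's energy less the reactant side's; free energies are for ideal gases at 298.15 K, each species at 1 atm; the entropy term of a correction is minus that temperature times the change of entropy, so a loss of entropy gives it a plus sign. This step's reaction energy: -64.3 kcal/mol in electronic energy, -44.5 kcal/mol in free energy; the correction is +19.8 kcal/mol. Two molecules end as one, so free motion has turned into vibration: the entropy term alone comes to +14.8 kcal/mol; the remaining +5.0 kcal/mol of the correction comes from zero-point energy and thermal enthalpy. Class aside, over 30,148 computed steps in which two molecules become one, none larger than 28 non-hydrogen atoms, the middle one of the corrections is +18.1 kcal/mol; four in five stay between +16.0 kcal/mol and +19.8 kcal/mol; so the rule by the count of molecules reads, for a step of no known class: its electronic reaction energy plus 18.1 kcal/mol, with 2.1 kcal/mol as the margin. That count is mostly of cycloadditions, though, and a whole class of any kind can lie outside its margin, often at about 15 kcal/mol. In this one class 46 steps are counted: median correction +19.3 kcal/mol, four fifths of them between +18.7 kcal/mol and +20.1 kcal/mol; this step lies inside that range. The class's rule gives a further step's reaction energy in free energy as its electronic reaction energy plus 19.3 kcal/mol, and its margin is 0.8 kcal/mol, the greatest distance from the median inside that range; at least four in five of the counted steps lie within it; neither margin says how accurate a reaction energy is at this level: each measures the spread of the correction. On this step the rule by the count of molecules gives -46.2 kcal/mol against -44.5 kcal/mol computed: 1.7 kcal/mol apart, inside the count's margin of 2.1 kcal/mol. By the class's rule the estimate is -64.3 kcal/mol plus 19.3 kcal/mol, or -45.0 kcal/mol: a gap of 0.5 kcal/mol to the computed -44.5 kcal/mol, inside that rule's margin of 0.8 kcal/mol; the nearer estimate is the class's.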